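`[cH:4]1[cH:10][n:1][n:5][cH:9][n:11]1.C[Se][CH:7]=[CH2:8]`

Hydrogen is the only substituent on the ring carbons of the azine, and the one group on the alkene is a methylseleno group at C7: `[cH:4]1[cH:10][n:1][n:5][cH:9][n:11]1.C[Se][CH:7]=[CH2:8]>>C[Se][C@H:7]1[C@H:10]2[CH:4]=[N:11][C@H:9]([N:5]=[N:1]2)[CH2:8]1`. As drawn, from left to right, this step is a Diels-Alder reaction of an azine with an alkene.

The azine `[cH:4]1[cH:10][n:1][n:5][cH:9][n:11]1` is a six-membered ring of three carbons and three nitrogens. In ring order its atoms are C4, C10, N1, N5, C9 and N11, with N11 closing onto C4. N1 and N5 are therefore neighbours, and N11 stands alone between C9 and C4. Each of C4, C10 and C9 bears one hydrogen, and the three nitrogens bear none. The alkene `[CH2:8]=[CH:7][Se]C` has two carbons: C7 bears one hydrogen and the selenium atom, which also carries a methyl group, and C8 is a methylene end. The reacting atoms of the ring are C10 and C9, with two ring atoms between them on either path. C10 has N1 and C4 as neighbours; C9 has N5 and N11.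

Two bonds form, C10-C7 and C9-C8, so the selenium-bearing carbon C7 attaches to C10 and the methylene end attaches to C9. No bond breaks. C7-C8 drops to a single bond. In the ring, C10-N1, N5-C9, C4-C10 and C9-N11 each drop to a single bond, while N1-N5 and C4-N11 each rise to a double bond. The product `C[Se][C@@H:7]1[CH2:8][C@@H:9]2[N:11]=[CH:4][C@H:10]1[N:1]=[N:5]2` is bicyclic: C10 and C9 are its bridgeheads, each bearing one hydrogen, and three bridges of two atoms link them, namely the azo unit N1-N5, the imine unit C4-N11 and the saturated unit C7-C8, on which C7 bears the methylseleno group.

Both barriers count from the separated molecules, at B3LYP-D3(BJ)/def2-SVP in the gas phase, with geometries and harmonic frequencies of that level; in this class two molecules meet at the saddle point. Zero-point energy is what a molecule's vibrations keep at absolute zero; a barrier takes in its change from starting point to saddle point. In electronic energy 15.9 kcal/mol, with zero-point energy 17.6 kcal/mol: this reaction's correction comes to +1.7 kcal/mol. Over 223 counted reactions of the class: a median of +1.8 kcal/mol, +1.5 kcal/mol to +2.1 kcal/mol for four in five. A margin of 0.3 kcal/mol around the electronic barrier plus 1.8 kcal/mol took in at least four in five of these reactions: keep it for a further reaction. For this reaction the sum is 17.7 kcal/mol, the computed barrier 17.6 kcal/mol: a gap of 0.1 kcal/mol, inside the margin.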